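The forecaster thought first of hydrogen transfer around a ring: it pictured the aminoallene handing over the hydrogen on nitrogen while its central carbon bonds to ethylene. The two reactants are `[CH2:4]=[CH2:3]` and `C=[C:7]=[C:9](NC)[NH2:8]`, and the product is a single molecule, `[H]/[N:8]=[C:9](\NC)[C:7](=C)[CH2:3][CH3:4]`. Reading the drawn structures side by side, two bonds form and one breaks. C3-C7 forms between one ethylene carbon and the central carbon of the allene. C4-H8 forms at the other ethylene carbon. N8-H8 breaks. Around these, C9-N8 rises to a double bond, C9-C7 drops to a single bond, and C3-C4 drops to a single bond. The second double bond of the allene, the one to the terminal methylene group, stays as drawn on both sides.

On the barrier, the forecaster reasoned that the two amino groups on C9 would push electrons into the allene, so that C7 should attack ethylene readily. It thought the bond from nitrogen to hydrogen would be given up easily, and that the new bond from carbon to hydrogen should be a good trade for it. The forecaster argued on the other side that plain ethylene would be a poor partner for this kind of reaction, which it expected to keep the barrier up. It also assumed that moving a hydrogen around a ring of reacting atoms would cost distortion. The forecaster judged the barrier by weighing these points against each other.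

On the look of the transition state, the forecaster reasoned that turning the cumulated double bonds into a conjugated amidine should release a great deal of energy. The forecaster concluded that the transition state should therefore look like the reactants. It expected C3-C7 to be long there still, and it expected N8-H8 to be stretched somewhat, with H8 closer to N8 than to C4.

Bond orders (Wiberg, IAO basis) and IAO charges are ours, at B3LYP-D3(BJ)/def2-SVP on the geometries of the RGD1 data set. The saddle point and the energies are that set's own: electronic energies at B3LYP-D3/TZVP in the gas phase, each side as the set optimised it, each molecule on its own. The set assigned the saddle point to this reaction with a trained classifier, and it reports no path followed from it at a DFT level.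

At the saddle point the reacting atoms form a ring of six atoms: C3, C4, H8, N8, C9 and C7. The carbon-carbon contact comes out of the optimised structure as C3-C7 measuring 2.00 Å at the transition state. For this distance, the forecast of 2.25 Å for C3-C7 is 0.25 Å longer than the calculated value. The bond that holds the migrating hydrogen is next, and the same structure shows N8-H8 measuring 1.06 Å. The forecast of 1.22 Å for N8-H8 is 0.16 Å longer than the calculated value. On the other side of the hydrogen, the geometry has C4-H8 measuring 1.89 Å.

The bond orders describe the same picture in another currency. The analysis assigns a C3-C7 bond order of 0.50 and an N8-H8 bond order of 0.76. Set against each other, the bond order of C4-H8 at the transition state, 0.13, is smaller than that of C3-C7, 0.50. The three bonds that only change their order appear with a C9-N8 bond order of 1.29 at the transition state, a C9-C7 bond order of 1.28 and a C3-C4 bond order of 1.47.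

How far has each forming or breaking bond come, as a share of its whole change between reactant and product? For the carbon-carbon bond, C3-C7 has made 49% of its change in bond order. For the two bonds to hydrogen, N8-H8 has made 17% of its change in bond order, and C4-H8 has made 14% of its change in bond order. The comparison of the shares says that at the transition state, C3-C7 is further along than N8-H8, and that N8-H8 and C4-H8 are about equally far along at the transition state. Over the whole set, on average the three forming and breaking bonds stand at 27% of their change in bond order at the transition state. As to where the saddle point sits between the two sides, the blind forecast that the transition state would be early holds: the saddle point is early.

Now the energies. The product side comes with a reaction energy of -50.2 kcal/mol. The way back has a reverse barrier above the product that comes to 67.8 kcal/mol. In the forward direction the calculation finds a 17.6 kcal/mol barrier above the separate reactants. Against that number, the blind forecast of 26.0 kcal/mol for the barrier lies 8.4 kcal/mol over the calculated value.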